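Bonds to make and break, read off `N#C[C@@H:3]1[C:8](=O)[CH:6]=[C:9]1c1ccncc1>>N#C/[CH:3]=[C:9](/c1ccncc1)[CH:6]=[C:8]=O`: C8-C3 breaks, and that is the one bond drawn as lost. The reactant is a four-membered ring. C3 carries the cyano group and one hydrogen, C8 is the carbonyl carbon, C6 has one hydrogen, and C9 carries the pyridine ring, with a double bond between C6 and C9. On the way to the open chain, C9-C3 rises to a double bond, C8-C6 rises to a double bond and C6-C9 drops to a single bond. C8 ends up with two double bonds, one to C6 and one to its oxygen. Read along the open chain, the atoms run C3, C9, C6, C8, then the oxygen, with the cyano group still on C3 and the pyridine ring still on C9.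

The fork lies in the name of the alkene at C9-C3. The E-alkene path is the one drawn above and ends at `N#C/C=C(\C=C=O)c1ccncc1`. The Z-alkene path is `N#C[C@H:3]1[C:8](=O)[CH:6]=[C:9]1c1ccncc1>>N#C/[CH:3]=[C:9](\c1ccncc1)[CH:6]=[C:8]=O`, with its reactant drawn in the opposite sense at C3, and it ends at `N#C/[CH:3]=[C:9](/[CH:6]=[C:8]=O)c1ccncc1`. The two reactants as drawn are mirror images, and either enantiomer can take either path. The bond changes are the same on both paths. Open questions for later me: how far has C8-C3 got at each transition state, how high is each barrier, and which alkene has the smaller one?

Bond progress comes in here, and the bond orders are of Wiberg's kind, in the IAO basis, at B3LYP-D3(BJ)/def2-SVP. Following the ring opening from `N#C[C@@H:3]1[C:8](=O)[CH:6]=[C:9]1c1ccncc1` up to its saddle point, C8-C3 stands at 61% of its change in bond order at the E-alkene transition state. Starting from `N#C[C@H:3]1[C:8](=O)[CH:6]=[C:9]1c1ccncc1`, C8-C3 stands at 58% of its change in bond order at the Z-alkene transition state.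

Energies now. The setting, unless another is named: electronic energy, ωB97M-V/def2-TZVP//B3LYP-D3(BJ)/def2-SVP, the gas phase, with a barrier measured from the minimum at the reactant end of the path. Putting the two saddle points next to each other, from the E-alkene path to the Z-alkene path the barrier in electronic energy above the minimum at the reactant end of the path at ωB97M-V/def2-TZVP//B3LYP-D3(BJ)/def2-SVP in the gas phase goes down by 2.6 kcal/mol, from 24.2 kcal/mol to 21.6 kcal/mol. The verdict on the fork: the Z-alkene path is favoured over the E-alkene path, of the paths computed.

Next, the transition states themselves. How do they compare on the breaking bond? The share of its change in bond order that C8-C3 has made at the E-alkene transition state, 61%, and that at the Z-alkene transition state, 58%, are about the same. And where on its path does each one stand? The E-alkene transition state is late, and the Z-alkene transition state is central.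

What about the product ends? Both products have the same atoms joined in the same sequence, and the name of the alkene is what tells them apart. The reaction energy in electronic energy between the minima at the two ends of the path at ωB97M-V/def2-TZVP//B3LYP-D3(BJ)/def2-SVP in the gas phase on the Z-alkene path, -2.8 kcal/mol, is higher than that on the E-alkene path, -4.3 kcal/mol.

One more pair of barriers belongs in these notes beside the gap. Write down a 21.3 kcal/mol barrier in electronic energy above the minimum at the reactant end of the path at B3LYP-D3(BJ)/def2-SVP in the gas phase on the E-alkene path. Its partner is a 17.9 kcal/mol barrier in electronic energy above the minimum at the reactant end of the path at B3LYP-D3(BJ)/def2-SVP in the gas phase on the Z-alkene path.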